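Read the groups off `N#CC[C@H:9]1[CH2:4][CH2:5][C:7]1=O>>N#CC[CH:9]=[C:7]=O.[CH2:4]=[CH2:5]`: C9 carries a methylene arm ending in a cyano group, plus one hydrogen, and its ring neighbour C7 carries the carbonyl oxygen. The step drawn here, read from left to right, is a [2+2] cycloreversion of a cyclobutanone to a ketene and an alkene. The starting material `N#CC[C@H:9]1[CH2:4][CH2:5][C:7]1=O` is a cyclobutanone, with C9, C4, C5 and C7 making up a four-membered ring. C4 and C5 are plain methylene carbons with only hydrogens beyond the ring bonds. C9 is a stereocentre as drawn. On the right stand two separate molecules: the ketene `N#CC[CH:9]=[C:7]=O`, which holds C9, C7 and the oxygen, with the cyano arm on C9, and ethene `[CH2:4]=[CH2:5]`, made of C4 and C5. Two bonds break: C9-C4 and C5-C7. No pair of atoms that was apart in the ring ends up bonded. C9-C7 rises to a double bond, and C4-C5 rises to a double bond. In the ketene, C7 has two double bonds, one to C9 and one to oxygen, and C9 is no longer a stereocentre. The geometries come from B3LYP-D3(BJ)/def2-SVP and stay the same at both levels; reaction energies are differences between the separate, relaxed molecules of the two sides; the comparison is of electronic energies in the gas phase. At M06-2X/def2-TZVP this step's reaction energy is 30.6 kcal/mol; at ωB97M-V/def2-TZVP it is 32.6 kcal/mol; that is a shift of +2.0 kcal/mol. In this class, with 53 steps counted, the shift has a median of +2.3 kcal/mol, eight of ten from +2.0 kcal/mol to +2.7 kcal/mol; this step, one of those counted, lies at the lower end of that span. Given a further step of the class, add 2.3 kcal/mol to its reaction energy at M06-2X/def2-TZVP to estimate the one at ωB97M-V/def2-TZVP, with a margin of 0.4 kcal/mol, as far as that span reaches from the median; what the margin covers is the shift's spread among the counted steps, not the error of either level. On this step: 30.6 kcal/mol plus 2.3 kcal/mol gives 32.9 kcal/mol, where ωB97M-V/def2-TZVP gives 32.6 kcal/mol, 0.3 kcal/mol away, inside the margin.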